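Let us put the whole step on the board and look at what sits around the reacting atoms: `c1(S(C2=NO[C@@H]([C@H]2c2[c:6]c(OC[CH:5]=[CH2:3])c(cc2)OC)c2cc(OC)c(OC)c(c2)OC)(=O)=O)ccccc1>>c1cccc(S(=O)(=O)C2=NO[C@H](c3cc(OC)c(OC)c(c3)OC)[C@H]2c2ccc(OC)c3OC[CH:5][CH2:3][c:6]23)c1`. C6 is the aryl carbon that bears the radical. On one side of it stands the ring carbon with the allyloxy group. On the other stands the ring carbon with the five-membered ring that holds oxygen and nitrogen and carries the phenylsulfonyl group. C3 is the terminal methylene of the allyl group, and C5 is the inner alkene carbon. One bond forms, C3-C6, and C3-C5 drops to a single bond. In the product, C5 carries the radical. In kind, the step is a closure of a six-membered ring by an aryl radical onto an allyl group.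

What should we expect from these structures? The forecaster reasoned that an aryl radical would be very reactive and unstabilised. It expected a strongly exothermic step and an early transition state with a long forming bond. The forecaster argued that the short tether would have to stretch for C3 to reach the radical orbital. It thought that attack at an unsubstituted terminal carbon should be favourable, and that the developing secondary radical should help a little. The forecaster judged that the neighbouring ring would add a slight cost. Freezing the rotations of the allyl chain should cost some free energy as well. It judged that the ring closure might distort the forming bond slightly.

Now the calculation. The reactant shows a C3-C5 separation of 1.32 Å at the reactant end of the path. The transition state has a C3-C6 separation of 2.32 Å at the transition state and C3-C5 measuring 1.34 Å at the saddle. For the forming bond, the guess of 2.30 Å for C3-C6 was 0.02 Å too short. The product has C3-C6 at 1.51 Å at the product end of the path and C3-C5 measuring 1.49 Å in the path's last minimum.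

How high is the barrier? We note on the board that gas-phase free energy (Grimme's treatment of low modes, 298 K, 1 atm) is meant, counted from the minimum on the reactant side. Behind energies and coordinates stands OrbMol v2 (a neural network potential). The computation finds a barrier of 5.1 kcal/mol. The blind guess of 10.0 kcal/mol for the barrier turned out 4.9 kcal/mol too high. Where does the step come out? Next comes a reaction energy of -35.7 kcal/mol from one end of the path to the other. The path was followed from one starting conformer. The potential aims to copy ωB97M-V in def2-TZVPD.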